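In `CCS[C:4](=O)[O:6]/[CH:3]=[CH:5]\[CH:9]=[N:8]\C>>CCS[C:4](=O)[N:8](C)/[CH:9]=[CH:5]\[CH:3]=[O:6]`, N8-C4 forms. O6-C4 breaks. The step drawn here, read from left to right, is a 1,5-shift of an acyl group from oxygen to nitrogen.

What is the reactant? It is an open chain with no formal charge. O6 joins C4 to the alkene carbon C3, C3 is double-bonded to C5, and C5 carries C9, the carbon of an imine whose nitrogen N8 bears a methyl group.

What sits at the acyl carbon? C4 carries a doubly bonded oxygen and an ethylsulfanyl group besides O6.

What does the product look like? In `CCS[C:4](=O)[N:8](C)/[CH:9]=[CH:5]\[CH:3]=[O:6]`, N8 holds three carbons, C4, C9 and the methyl carbon, and it bears no hydrogen. O6 is the oxygen of an aldehyde at C3.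

What happens to the chain between O6 and N8? C3-O6 rises to a double bond, C5-C3 drops to a single bond, C9-C5 rises to a double bond and N8-C9 drops to a single bond.

Every barrier here is an electronic energy at B3LYP-D3(BJ)/def2-SVP; the geometries are those optimised in the gas phase, and a solvent model enters by single-point energies on them; the zero of every barrier is the reactant at its lowest located minimum. For this step a barrier of 14.7 kcal/mol in the gas phase stands beside one of 13.3 kcal/mol in a conductor-like polarizable continuum model of toluene; the shift with the change of medium is -1.4 kcal/mol. Among the steps counted for the class, 155 in all, a median shift of -0.9 kcal/mol is found, and a span of -1.5 kcal/mol to -0.2 kcal/mol for eight of ten; this step is one of the counted; it lies within that span. Where a further step of this class comes in, the class's rule gives that step's barrier in the conductor-like model of toluene as the one in the gas phase less 0.9 kcal/mol, the margin being 0.7 kcal/mol, the farthest that the span runs from its median; what the margin covers is the shift's spread among the counted steps, not a model's error; at 0.7 kcal/mol the margin is over half of the median's 0.9 kcal/mol: the rule says which way the barrier shifts rather than how far. On the present step 14.7 kcal/mol less 0.9 kcal/mol comes out at 13.8 kcal/mol, while the conductor-like model of toluene gives 13.3 kcal/mol, so that 0.5 kcal/mol lies between the two, inside the margin; with nothing taken off the gap would be 1.4 kcal/mol.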